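How do the bonds change in `C/[N+:2]([CH2-:1])=[CH:5]/C.CCC[C:8]#[C:4]C>>CCC[C:8]1=[C:4](C)[C@H:5](C)[N:2](C)[CH2:1]1`, and what can I take from its barrier for a further step of this class?

Start with the bonds. C5-C4 and C1-C8 are the two that have to be made, and each joins one molecule to the other. C5-N2 drops to a single bond, and C4-C8 drops from a triple to a double bond. As drawn, from left to right, this step is a 1,3-dipolar cycloaddition of an azomethine ylide to an alkyne.

Now look at each molecule. The ylide `[CH2-:1]/[N+:2](C)=[CH:5]\C` is built on a chain of three atoms: C1, N2 and C5. C1 is a methylene end with a negative formal charge. N2 carries the positive formal charge and a methyl group, and it is double-bonded to C5, which bears a hydrogen and a methyl group. The alkyne `C[C:4]#[C:8]CCC` has a methyl group on C4 and a propyl chain on C8. The drawing pairs the methyl-bearing C5 with the methyl-bearing C4, and the methylene end C1 with the propyl-bearing C8.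

What is new in the product `CCC[C:8]1=[C:4](C)[C@H:5](C)[N:2](C)[CH2:1]1` is a five-membered ring of N2, C1, C8, C4 and C5, with the C4-C8 double bond inside it. Both formal charges are gone, N2 is a neutral nitrogen bonded to three carbons, and C5 is a stereocentre drawn with one configuration.

The class here is one where two molecules meet at the saddle point; the barriers stand above the separated molecules, and B3LYP-D3(BJ)/def2-SVP supplied energies, geometries and harmonic frequencies, for ideal gases at 298.15 K, 1 atm each. A Gibbs free energy of activation adds to the electronic barrier the changes in zero-point energy, thermal enthalpy and, times minus the temperature, entropy. This step's barrier: 2.0 kcal/mol in electronic energy, 18.0 kcal/mol in free energy; the correction is +16.0 kcal/mol. Taken alone the entropy term amounts to +15.0 kcal/mol; joining two freely moving molecules into one unit at the saddle point trades translation and rotation for vibration. The corrections of 209 counted steps of the class have a median of +13.2 kcal/mol; four fifths lie from +11.9 kcal/mol to +15.4 kcal/mol; the step told here lies over that range. The class's lesson for a further step: electronic barrier plus 13.2 kcal/mol for the barrier in free energy; a margin of 2.2 kcal/mol covered at least four in five counted steps. Tried on this step: 2.0 kcal/mol and 13.2 kcal/mol add up to 15.2 kcal/mol; the calculation gives 18.0 kcal/mol: 2.8 kcal/mol off, outside the margin.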